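In the step `n1[c:7](c2c(nc1)ncn2Cc1cccc(c1)OC)[Cl:2].[c:4]1(ccccc1)[O-:1]>>c1cccc[c:4]1[O:1][c:7]1c2n(cnc2ncn1)Cc1cccc(c1)OC.[Cl-:2]`, two bonds are at issue: C7-O1 forms and C7-Cl2 breaks. In kind, the step is an attack of an anion at an aromatic carbon that bears a halogen. C7 belongs to the six-membered ring of the substrate, a ring that holds two nitrogen atoms and shares an edge with a five-membered ring. Its neighbours in that ring are one of those nitrogens and a fusion carbon. This fusion carbon bears the nitrogen of the five-membered ring that carries the methylene group with its methoxy-substituted benzene ring. The attacking atom, O1, is the anionic oxygen of the phenoxide and is bonded to C4. In the product, O1 is bonded to both C4 and C7, and Cl2 stands apart as chloride.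

The drawings leave three questions open. What do the two reacting bonds look like at the saddle point? Which partner gives electrons? How high is the barrier?

Throughout, GFN2-xTB gave charges and Wiberg bond orders. The optimised saddle point has lengths of 1.84 Å for C7-O1 and 1.81 Å for C7-Cl2 in the transition structure. On either side of it stand a C7-Cl2 distance of 1.73 Å in the path's first minimum and a C7-O1 distance of 1.34 Å at the end of the path. What of the bond orders? The same structure carries a C7-O1 bond order of 0.43 in the transition structure and a C7-Cl2 bond order of 0.85. The bond from O1 into the phenoxide ring, drawn single on both sides, has a C4-O1 bond order of 1.18. As for the electrons, the phenoxide has given up charge at the saddle point, and the substrate has taken up charge at the transition state.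

For the energies that remain, the zero is the complex of the two partners, with gas-phase free energy (low modes treated after Grimme, at 298 K and 1 atm), where nothing else is named. OrbMol v2 (a neural network potential) gave both energies and geometries. How large is the barrier? The step has a 13.4 kcal/mol barrier. And where does the step finish in energy? The calculation shows a -26.4 kcal/mol reaction energy from the first minimum to the last, the products staying together as one complex. A single starting conformer underlies the barrier. The potential was built to copy ωB97M-V in def2-TZVPD. The energy of the saddle point was lowered by three tenths of a kcal/mol, a correction fitted to DFT on steps of this kind.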